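`Fc1c(F)c(F)c([C:9]#[CH:7])c(F)c1F.C[S:3][OH:8]`

A pentafluorophenyl ring sits on C9 of the alkyne `Fc1c(F)c(F)c([C:9]#[CH:7])c(F)c1F`, and the other carbon of the triple bond, C7, carries one hydrogen. The ring has six carbons, with a fluorine on each of the five that are not bonded to C9. A methyl group sits on S3 of the sulfenic acid `C[S:3][OH:8]`; S3 is also bonded to O8, and O8 carries H8. The product as drawn is `C[S@:3](/[CH:7]=[CH:9]/c1c(F)c(F)c(F)c(F)c1F)=[O:8]`. As drawn, from left to right, this step is a syn addition of a sulfenic acid to an alkyne over five centres, giving the vinyl sulfoxide.

Which atom of the acid ends up on which carbon of the alkyne? S3 is bonded to C7 in the product, the carbon that carried the lone hydrogen of the alkyne. The former H8 is bonded to C9, the carbon that carries the ring.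

Which bonds must change to connect these structures? Two bonds form and one breaks. C7-S3 forms, and C9-H8 forms. O8-H8 breaks, and H8 passes from O8 to C9. C9-C7 is drawn triple in the alkyne and double in the product. The sulfur-oxygen link is drawn single in the acid and double in the product.

What stands at the reacting atoms in the product? C7 carries S3 and one hydrogen, and C9 carries the ring and the former H8. S3 carries the methyl group, O8 and C7, and it is drawn with a defined configuration. Across C9-C7, S3 and the ring are drawn on opposite sides.

All barriers rest on electronic energies from B3LYP-D3(BJ)/def2-SVP; every barrier is taken from the separated molecules; the geometries are those optimised in the gas phase, and a solvent model enters by single-point energies on them. This step's barrier is 6.0 kcal/mol in the gas phase and 8.5 kcal/mol in a conductor-like polarizable continuum model of acetonitrile, and the shift is +2.5 kcal/mol. Looking at all 338 counted steps of this class, the median of the shifts is +3.0 kcal/mol, and +2.3 kcal/mol to +3.7 kcal/mol is the span of eight in ten; this step belongs to those counted and lies within that span. If a further step of this class is in question, to get the barrier in the conductor-like model of acetonitrile, add 3.0 kcal/mol to the one in the gas phase, plus or minus 0.7 kcal/mol, the span's greatest distance from the median; the margin takes up the spread of the shift: how near a continuum model comes to a real solvent is another matter. This step's barrier by the rule is 6.0 kcal/mol plus 3.0 kcal/mol, which is 9.0 kcal/mol; in the conductor-like model of acetonitrile the calculation finds 8.5 kcal/mol; the two lie 0.5 kcal/mol apart, inside the margin; with nothing added the gap would be 2.5 kcal/mol.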